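The bonds to be made and broken carry their atom labels in the reaction as drawn: `C[c:8]1[n:1][n:9][n:7](-c2ccc(-c3ccccc3F)cc2)[n:5]1>>C[C:8]#[N+:5][N-:7]c1ccc(-c2ccccc2F)cc1.[N:1]#[N:9]`. As drawn, from left to right, this step is a loss of dinitrogen from a 2,5-disubstituted tetrazole to a nitrile imine.

The reactant is a single molecule built on a five-membered ring of one carbon and four nitrogens. Going round the ring from the carbon, the atoms run C8, N1, N9, N7, N5, and N5 is bonded back to C8. C8 bears a methyl group. N7 bears an aryl group: a benzene ring joined to N7, with a second benzene ring at its para position, and this second ring has a fluorine on the carbon next to the link between the two rings. N1, N9 and N5 bear no substituent. N1 and N9 are neighbours in the ring, and each has one ring bond to an atom outside that pair.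

Two bonds break, C8-N1 and N7-N9. These are the two ring bonds that hold the pair to the rest of the ring, so the pair leaves as one molecule and the ring is gone. Nothing has to be made in the sense of joining two atoms that were apart: each bond between these atoms in the products already stands in the ring, and the change there is one of order. N9-N1 is drawn as the triple bond of dinitrogen. C8-N5 is drawn as a triple bond in the open-chain product, where N5 carries a formal positive charge and N7, still bonded to N5 and to its aryl group, a formal negative charge. Neither the methyl group nor the aryl group has a bond that changes.

Both barriers are electronic energies in the gas phase, counted from the minimum at the reactant end of the path, on geometries from B3LYP-D3(BJ)/def2-SVP. This step's barrier reads 38.9 kcal/mol at B3LYP-D3(BJ)/def2-SVP and 46.7 kcal/mol at ωB97M-V/def2-TZVP, a move by +7.8 kcal/mol. In its class, 40 steps computed alike, the same change comes to +7.5 kcal/mol in the median and to between +7.2 kcal/mol and +7.8 kcal/mol in eight of ten: this step lies at the upper edge of that span. The barrier at B3LYP-D3(BJ)/def2-SVP with the class's median added came within 0.3 kcal/mol of the barrier at ωB97M-V/def2-TZVP in eight of ten or more of these steps: allow for as much on a next step of the class. Tried on this step: 46.4 kcal/mol expected, 46.7 kcal/mol found at ωB97M-V/def2-TZVP: off by 0.3 kcal/mol, inside the allowance.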